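What did the forecaster have to go on? Only the drawn structures, the list of bonds that change, and the level and medium for which a barrier was asked. It saw no number of the calculation.

What do the structures show? The reactant is `C/[C:8]([O:7][C:5](N)=O)=[CH:9]\O` and the product is `C[C:8](=[O:7])[CH:9](O)[C:5](N)=O`. In the reactant C5 is the carbonyl carbon of a carbamoyl group and is bonded to O7, which sits on C8. C8 carries a methyl group and is doubly bonded to C9, and C9 bears a hydroxyl group. In the product the carbamoyl group stands on C9, and C8 is the carbon of a ketone. Between the two drawings C5-O7 breaks and C5-C9 forms. C8-C9 drops to a single bond, and C8-O7 rises to a double bond. The four reacting atoms C5, O7, C8 and C9 make a ring of four atoms at the transition state.

How did the forecaster reason toward the barrier? The forecaster pictured C9 as a nucleophilic carbon that would push electron density toward C5. It reasoned that the amino group on C5 would make that carbon less electrophilic than a plain ester carbon, and that this would keep the barrier high. The forecaster argued that a shift through a ring of four atoms should allow only poor orbital overlap. It expected the carbon-oxygen bond to be largely broken while the carbon-carbon bond would be only partly made.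

What did it expect of the geometry? The forecaster thought that both changing bonds would be stretched to values between bonded and nonbonded. The forecaster concluded that the transition state would be central between reactant and product.

Where do the numbers come from? On the energies, what follows is electronic energy at B3LYP-D3/TZVP in the gas phase wherever nothing else is named, with each barrier counted from the reactant as the data set optimised it on its own. The saddle point and the energies, at B3LYP-D3/TZVP, come from the RGD1 data set, which assigned the saddle point to this reaction with a trained classifier and reports no path followed from it at a DFT level; ours, on the data set's geometries, are the bond orders and charges, at B3LYP-D3(BJ)/def2-SVP. The data set lists this step in the opposite direction: the side told here as the reactant is the one that it lists as the product, and the barrier told here is counted from the data set's own energies of the saddle point and of that side.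

What does the saddle point look like? The calculation gives lengths of 1.80 Å for C5-O7 and 2.13 Å for C5-C9 at the transition state. For what comes next, the charges are IAO charges and the bond orders are of Wiberg's kind, in the IAO basis, at B3LYP-D3(BJ)/def2-SVP on the data set's geometries. The two bonds within the ring that change only in order appear as C8-C9 with a bond order of 1.33 at the transition state and C8-O7 with a bond order of 1.35. The migrating carbon shows a charge of 0.52 e on C5, and its two partners show a charge of -0.43 e on O7 and a charge of -0.10 e on C9.

How far has each changing bond come? On the share of the change: C5-O7 has made 55% of its change in bond order, and C5-C9 has made 35% of its change in bond order. On the two as a pair, on average the two forming and breaking bonds stand at 45% of their change in bond order.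

How high is the barrier? The calculation gives a barrier of 54.0 kcal/mol in electronic energy at B3LYP-D3/TZVP in the gas phase (above the reactant as the data set optimised it on its own). For the two sides it gives a reaction energy in electronic energy at B3LYP-D3/TZVP in the gas phase (between the molecules of the two sides, each as the data set optimised it on its own) that comes to -15.5 kcal/mol. For the way back it gives a reverse barrier in electronic energy at B3LYP-D3/TZVP in the gas phase (above the product as the data set optimised it on its own) that comes to 69.5 kcal/mol.

What became of each item? On the breaking bond: the blind forecast of 1.85 Å for C5-O7 at the transition state came out 0.05 Å too long, which counts as a hit. On the forming bond: the forecast of 2.05 Å for C5-C9 came out 0.08 Å too short, which counts as a hit. On the place of the saddle point between the two sides: the blind forecast that the transition state would be central holds: the transition state is central. On the barrier: the blind forecast of 37.0 kcal/mol for the barrier in electronic energy at B3LYP-D3/TZVP in the gas phase (above the reactant as the data set optimised it on its own) came out 17.0 kcal/mol too low.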